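I start with the structures as drawn. One partner is `C/[CH:8]=[CH:2]/[CH:9]=[CH:5]/C`. It is a chain of six carbons. C8-C2 and C9-C5 are drawn double, and C2-C9 is drawn single. A methyl group sits on C8. Another methyl group sits on C5. C2 and C9 carry one hydrogen each. The other partner is `c1coc([CH:3]=[O:6])n1`. It is an aldehyde. C3 holds one hydrogen, a double bond to O6 and a five-membered ring. That ring has one ring nitrogen and one ring oxygen, and it is attached through the carbon between them. So C3 bears the ring, and O6 bears nothing.

Now I put the partners together: `C/[CH:8]=[CH:2]/[CH:9]=[CH:5]/C.c1coc([CH:3]=[O:6])n1>>C[C@@H:8]1[CH:2]=[CH:9][C@H:5](C)[O:6][C@@H:3]1c1ncco1`. C8-C3 forms. C5-O6 forms. C8-C2, C9-C5 and C3-O6 each drop to a single bond. C2-C9 rises to a double bond. The new ring holds six atoms: C8, C2, C9, C5, O6 and C3.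

There is a fork here, and both branches make the same bonds. The branches go by the names endo and exo. The endo path leads to `C[C@@H]1C=C[C@H](C)O[C@@H]1c1ncco1`. The exo path leads to `C[C@@H]1C=C[C@H](C)[C@@H](c2ncco2)O1`. These two products have the same connections and differ at their stereocentres. On both paths the reacting atoms form a ring of six atoms at the transition state.

What would someone make of this fork from the structures alone? The forecaster reasoned that the ring on C3 would overlap with the diene on the endo path. It thought that dispersion contact between that flat ring and the diene would help too. That same ring should come close to the methyl group on C8 on the endo path. The forecaster expected that the exo path would avoid this cost. The forecaster reasoned that these two effects would partly cancel. The forecaster expected that the attraction would outweigh the cost, and that the endo path would have the lower barrier by a small margin.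

Unless something else is named, an energy here is an electronic energy at ωB97M-V/def2-TZVP on geometries from B3LYP-D3(BJ)/def2-SVP in the gas phase and a barrier is counted from the separated molecules. The blind forecast that the endo path would have the lower barrier holds: the barrier in electronic energy above the separated molecules at ωB97M-V/def2-TZVP//B3LYP-D3(BJ)/def2-SVP in the gas phase on the exo path, 20.3 kcal/mol, is higher than that on the endo path, 18.9 kcal/mol. As for the size of the gap, the blind forecast of 1.2 kcal/mol for the gap by which the endo path would lie below the other, both barriers taken in electronic energy above the separated molecules at ωB97M-V/def2-TZVP//B3LYP-D3(BJ)/def2-SVP in the gas phase, came out 0.2 kcal/mol too small, which counts as a hit.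

I fix the result before going on. The endo path is favoured over the exo path, of the paths computed. In the calculation, the barrier in electronic energy above the separated molecules at ωB97M-V/def2-TZVP//B3LYP-D3(BJ)/def2-SVP in the gas phase of the exo path lies 1.4 kcal/mol above that of the endo path.

Now the transition states themselves. What tells them apart? I turn to bonds and charges. Bond orders are Wiberg bond orders in the IAO basis and charges are IAO charges, at B3LYP-D3(BJ)/def2-SVP. The transition state is central in both paths. The two paths are about the same in the share of its change in bond order that C8-C3 has made, the share of its change in bond order that C5-O6 has made, the charge on C8, the charge on C5 and the charge on C3, all at the transition state. For the exo path, C5-O6 and C8-C3 are about equally far along at the exo transition state. One atom is still unread, the oxygen. The optimised structures show O6 with a charge of -0.45 e at the endo transition state, beside O6 with a charge of -0.43 e at the exo transition state.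

I check the barriers once again, now with the method behind the geometries. The barrier in electronic energy above the separated molecules at B3LYP-D3(BJ)/def2-SVP in the gas phase on the endo path, 14.5 kcal/mol, and that on the exo path, 15.0 kcal/mol, are about the same.

I finish with the two products. The reaction energy in electronic energy between the separate, relaxed molecules of the two sides at ωB97M-V/def2-TZVP//B3LYP-D3(BJ)/def2-SVP in the gas phase on the endo path, -27.7 kcal/mol, and that on the exo path, -28.2 kcal/mol, are about the same.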